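The question: how high is the barrier of this step, and how does the number change with where it is counted from and how it is computed? In `CCC[C:3]#[N+:2][S-:8]` a propyl chain sits on C3, which is joined to N2, and N2 carries S8 at the end of the chain. In `N#CC[CH:5]=[CH2:9]` a cyanomethyl group sits on C5, and C9 is the terminal methylene end. The product is `CCC[C:3]1=[N:2][S:8][CH2:9][C@H:5]1CC#N`. It carries a five-membered ring. C3-C5 and S8-C9 form, and C5-C9 drops to a single bond. C3-N2, drawn triple on the left, is drawn double on the right. The step drawn here, read from left to right, is a 1,3-dipolar cycloaddition of a nitrile sulfide to an alkene.

From these structures the forecaster expected a reactive dipole to meet a plain alkene. The forecaster judged the alkene essentially unactivated. It reasoned that the cyanomethyl group would act only mildly. The forecaster argued that joining C3 to the substituted carbon C5 would cost a little extra. The forecaster reasoned that the weak sulfur-nitrogen linkage and the gain of two new bonds would make the step strongly downhill. It thought that a new carbon-sulfur bond would release a little less than a carbon-oxygen bond in the corresponding oxygen dipole.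

One convention comes ahead of the numbers: unless something else is named, an energy here is an electronic energy at ωB97M-V/def2-TZVP on geometries from B3LYP-D3(BJ)/def2-SVP in the gas phase, and a barrier is counted from the separated molecules. The step has a 9.0 kcal/mol barrier in electronic energy above the separated molecules at ωB97M-V/def2-TZVP//B3LYP-D3(BJ)/def2-SVP in the gas phase. The blind forecast of 15.0 kcal/mol for the barrier in electronic energy above the separated molecules at ωB97M-V/def2-TZVP//B3LYP-D3(BJ)/def2-SVP in the gas phase came out 6.0 kcal/mol too high.

The complex of the two partners offers a second starting point. From that complex the calculation has an 18.6 kcal/mol barrier in electronic energy above the complex of the two partners at ωB97M-V/def2-TZVP//B3LYP-D3(BJ)/def2-SVP in the gas phase. Counted from the complex of the two partners the barrier in electronic energy at B3LYP-D3(BJ)/def2-SVP in the gas phase is 11.8 kcal/mol higher than counted from the separated molecules. Keep basis-set superposition in mind: with a double-zeta basis, partners that sit close use each other's basis functions, so the complex and the saddle point both come out a few kcal/mol too low relative to the separated molecules.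

Now the structures stay and the method of the energy changes. Keeping the structures of the saddle point and of the minima on both sides as B3LYP-D3(BJ)/def2-SVP gave them, the barrier in electronic energy above the separated molecules in the gas phase is 3.8 kcal/mol at B3LYP-D3(BJ)/def2-SVP, 13.6 kcal/mol at B3LYP/6-31G(d), 8.9 kcal/mol at M06-2X/6-311+G(d,p), 7.7 kcal/mol at ωB97X-D/def2-SVP and 9.0 kcal/mol at ωB97M-V/def2-TZVP. Taking the shifts one at a time, in electronic energy in the gas phase, the change from B3LYP-D3(BJ)/def2-SVP to B3LYP/6-31G(d)//B3LYP-D3(BJ)/def2-SVP raises the barrier, counted from the separated molecules, by 9.8 kcal/mol. Next, in electronic energy in the gas phase, the change from B3LYP-D3(BJ)/def2-SVP to M06-2X/6-311+G(d,p)//B3LYP-D3(BJ)/def2-SVP raises the barrier, counted from the separated molecules, by 5.1 kcal/mol. Then in electronic energy in the gas phase, the change from B3LYP-D3(BJ)/def2-SVP to ωB97X-D/def2-SVP//B3LYP-D3(BJ)/def2-SVP raises the barrier, counted from the separated molecules, by 3.9 kcal/mol.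

The continuum media come last. Going from the gas phase to a conductor-like polarizable continuum model of toluene at B3LYP-D3(BJ)/def2-SVP, in electronic energy, raises the barrier, counted from the separated molecules, by 2.8 kcal/mol. Beside it, going from the gas phase to the SMD (solvation model based on density) continuum model of toluene at B3LYP-D3(BJ)/def2-SVP, in electronic energy, raises the barrier, counted from the separated molecules, by 3.4 kcal/mol. Going from the gas phase to a conductor-like polarizable continuum model of acetonitrile at B3LYP-D3(BJ)/def2-SVP, in electronic energy, raises the barrier, counted from the separated molecules, by 5.4 kcal/mol. The second model gives this: going from the gas phase to the SMD (solvation model based on density) continuum model of acetonitrile at B3LYP-D3(BJ)/def2-SVP, in electronic energy, raises the barrier, counted from the separated molecules, by 5.4 kcal/mol.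

The path ends with a -31.8 kcal/mol reaction energy in electronic energy between the minima at the two ends of the path at B3LYP-D3(BJ)/def2-SVP in the gas phase. The reference method has a -40.2 kcal/mol reaction energy in electronic energy between the minima at the two ends of the path at ωB97M-V/def2-TZVP//B3LYP-D3(BJ)/def2-SVP in the gas phase. Beside that stands a -49.7 kcal/mol reaction energy in electronic energy between the separate, relaxed molecules of the two sides at ωB97M-V/def2-TZVP//B3LYP-D3(BJ)/def2-SVP in the gas phase. The blind forecast of -46.0 kcal/mol for the reaction energy in electronic energy between the separate, relaxed molecules of the two sides at ωB97M-V/def2-TZVP//B3LYP-D3(BJ)/def2-SVP in the gas phase came out 3.7 kcal/mol too high.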